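`O=[C:7]=[CH:9]F.CC(C)OC[CH:6]=[O:3]`

C9-C6 has to form. C7-O3 has to form. C9-C7 drops to a single bond, and C6-O3 drops to a single bond. Those four bonds are my whole list.

Now the partners. In `O=[C:7]=[CH:9]F`, C7 stands between the carbonyl oxygen and C9, and C9 carries the fluorine. In `CC(C)OC[CH:6]=[O:3]`, C6 is the aldehyde carbon, double-bonded to O3, and its chain holds the isopropyl ether. The product `CC(C)OC[C@H:6]1[O:3][C:7](=O)[C@H:9]1F` has a ring of four atoms: C6, C9, C7 and O3. C7 keeps its outer oxygen as a carbonyl group. The fluorine stays on C9. I settle on that reading and move on.

The saddle point and the minima on both sides were optimised at B3LYP-D3(BJ)/def2-SVP. That is the geometry's own level, and I start there. Every other level here is a single point on those geometries.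

Three questions are open. How high is the barrier at each level? What does the reaction energy come to? How far, and which way, does each barrier shift against the geometry's own level?

One convention comes in now: barriers are counted from the separated molecules; unless something else is named they are given in electronic energy, in the gas phase, at B3LYP-D3(BJ)/def2-SVP. The calculation finds a 6.9 kcal/mol barrier in electronic energy above the separated molecules at B3LYP-D3(BJ)/def2-SVP in the gas phase. For the whole step, I note a reaction energy in electronic energy between the separate, relaxed molecules of the two sides at B3LYP-D3(BJ)/def2-SVP in the gas phase that comes to -46.2 kcal/mol.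

I hold the basis set and change the functional. What does this single point give? It yields a 10.8 kcal/mol barrier in electronic energy above the separated molecules at ωB97X-D/def2-SVP//B3LYP-D3(BJ)/def2-SVP in the gas phase. For the whole step I now have a reaction energy in electronic energy between the separate, relaxed molecules of the two sides at ωB97X-D/def2-SVP//B3LYP-D3(BJ)/def2-SVP in the gas phase that comes to -51.2 kcal/mol. Which way does the barrier shift, and how far? Going from B3LYP-D3(BJ)/def2-SVP to ωB97X-D/def2-SVP//B3LYP-D3(BJ)/def2-SVP, in electronic energy in the gas phase, raises the barrier, counted from the separated molecules, by 3.9 kcal/mol.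

Two levels remain, and both change the basis set as well. The first of the pair produces a 7.4 kcal/mol barrier in electronic energy above the separated molecules at PBE0-D3(BJ)/def2-TZVP//B3LYP-D3(BJ)/def2-SVP in the gas phase. The step as a whole carries a reaction energy in electronic energy between the separate, relaxed molecules of the two sides at PBE0-D3(BJ)/def2-TZVP//B3LYP-D3(BJ)/def2-SVP in the gas phase that comes to -49.1 kcal/mol. Going from B3LYP-D3(BJ)/def2-SVP to PBE0-D3(BJ)/def2-TZVP//B3LYP-D3(BJ)/def2-SVP, in electronic energy in the gas phase, moves the barrier, counted from the separated molecules, by 0.5 kcal/mol, which counts as about the same.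

One level is left. The second of the pair yields an 11.8 kcal/mol barrier in electronic energy above the separated molecules at M06-2X/def2-TZVP//B3LYP-D3(BJ)/def2-SVP in the gas phase. For the whole step I write down a reaction energy in electronic energy between the separate, relaxed molecules of the two sides at M06-2X/def2-TZVP//B3LYP-D3(BJ)/def2-SVP in the gas phase that comes to -45.4 kcal/mol. Going from B3LYP-D3(BJ)/def2-SVP to M06-2X/def2-TZVP//B3LYP-D3(BJ)/def2-SVP, in electronic energy in the gas phase, raises the barrier, counted from the separated molecules, by 4.9 kcal/mol.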